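Reacting atoms first. In `COC/[CH:1]=[S+:2]/[O-:5]`, C1 carries one hydrogen and a methoxymethyl group and is drawn double-bonded to S2; S2 also carries O5, with a formal plus on S2 and a formal minus on O5. The oxygen of the methoxymethyl group stands one carbon away from C1 and takes no part in the bonds that change. In `C[C:3]#[C:8]Br`, the triple bond C3-C8 has a methyl group on C3 and a bromine on C8, so the two ends of the alkyne can be told apart.

The product as drawn is `COC[C@@H:1]1[S:2][O:5][C:8](Br)=[C:3]1C`. Read its ring around: C1, S2, O5, C8, C3 and back to C1, five ring atoms. Three of them, C1, S2 and O5, come from the sulfur compound, and two of them, C3 and C8, come from the alkyne. Two bonds form: C1-C3 and O5-C8. That ties C1 to the carbon with the methyl group and O5 to the carbon with the bromine. C1-S2 drops to a single bond. The formal charges on S2 and O5 are gone in the product, and S2 ends up with two single bonds, one to C1 and one to O5. C1 ends up with four different neighbours: hydrogen, the methoxymethyl carbon, S2 and C3. At the saddle point the reacting atoms form a ring of five atoms.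

How high is that saddle point?

Energies are electronic, at B3LYP-D3(BJ)/def2-SVP; the barrier is counted from the complex of the two partners; each number in a solvent rests on single points at the gas-phase geometries and is set against the gas phase; 0.5 kcal/mol or less counts as about the same. In the calculation this step has a barrier of 22.0 kcal/mol in the gas phase. With the conductor-like model, acetonitrile lowers the barrier by 0.1 kcal/mol; toluene leaves it unchanged to the tenth of a kcal/mol: both count as about the same as in the gas phase. With SMD, acetonitrile lowers the barrier by 0.6 kcal/mol; toluene lowers it by 0.2 kcal/mol: the second counts as about the same as in the gas phase. The conductor-like model and SMD lie within 0.5 kcal/mol of each other in the barrier, for each solvent. The charges are IAO charges. The labelled atoms are C1, S2 and O5 of the sulfur compound and C3 and C8 of the alkyne: C1-C3 and O5-C8 form, C1-S2 drops to a single bond, C3-C8 is drawn triple in the alkyne and double in the ring, and S2-O5 is drawn single on both sides. The labelled atoms bear 0.42 e less charge, whatever its sign, at the transition state than at the reactant end of the path. In every 100 steps computed alike whose labelled atoms bear over 0.10 e less charge, signs aside, at the transition state, acetonitrile in the conductor-like model lowers the barrier in 30, raises it in 35 and leaves it about the same in 35: this step belongs to the 35 with about the same barrier; in SMD acetonitrile lowers this step's barrier. The def2-SVP basis is too small for the bonds of oxidised sulfur. B3LYP-D3(BJ)/def2-SVP puts this step's gas-phase barrier too low: on the same geometries ωB97M-V/def2-TZVP gives 30.8 kcal/mol.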